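`[S:3](=O)(c1c(Cl)ccc(NC(=O)N[C@@H]2CCC=C2C)c1O)([C:8]1([CH2:5]C)[CH2:2][CH2:6][O:7][CH2:4][CH2:1]1)=O`

A: This molecule carries a cyclopentene ring with a methyl group on its alkene, a benzene ring and a tetrahydropyran ring. A urea chain links the cyclopentene ring, at the carbon beside the methyl-bearing alkene carbon, to the benzene ring. A sulfonyl group at S3 then ties the benzene ring to C8 of the tetrahydropyran ring.

B: Here it is: `[S:3](=O)(c1c(Cl)ccc(NC(=O)N[C@@H]2CCC=C2C)c1O)([C:8]1([CH2:5]C)[CH2:2][CH2:6][O:7][CH2:4][CH2:1]1)=O`. The benzene ring also holds a chlorine and a hydroxyl group, one on each side of the carbon bonded to S3.

A: What moves in it?

B: What happens here is a tetrahydropyran ring moving out of its chair. Its atoms run C8-C1-C4-O7-C6-C2, and C2 closes back onto C8. C8 holds both the sulfonyl group through S3 and the ethyl group through C5.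

A: Where do the numbers come from?

B: A neural network potential named OrbMol v2 gave both geometries and energies.

A: Which chair is the start?

B: The chair is the one in which C5 on C8 is axial and S3 on C8 is equatorial. A chair with an axial group need not be the lower of the ring's two chairs.

A: What did the forecast say?

B: The forecaster first placed C8 opposite O7 and took the unsubstituted oxygen ring as its baseline for both the barrier and the twist-boat. It judged that the axial ethyl group pressed against the axial hydrogens on C4 and C6, while the bulky arylsulfonyl group sat equatorial yet crowded against C1, C2 and its own substituted aryl ring. That geminal crowding, it reasoned, destabilised the chair, and puckering away from it should release some strain. In the twist-boat it pictured both groups in isoclinal-like positions, free of the syn-axial contact, at the cost of some eclipsing about C8-C1 and C8-C2. It treated the phenol hydrogen bond to a sulfonyl oxygen and the distant urea arm as spectators. It allowed that lost contact between the aryl ring and the ring methylenes would offset part of the gain. It therefore expected both the barrier and the endpoint to fall modestly below the parent values.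

A: What did the calculation find along the path?

B: The ring starts as a chair and finishes as a twist-boat. The total pucker of the ring moves from 0.57 Å through 0.59 Å at the saddle point to 0.76 Å.

A: And the energies?

B: Counting starts at the first minimum, with gas-phase electronic energy. The step out of the chair has a barrier of 9.4 kcal/mol. The path began from one initial conformer.

A: How did the forecast do on that step?

B: The guess for the barrier, 9.5 kcal/mol, turned out 0.1 kcal/mol too high.

A: And the endpoint?

B: The second minimum sits 4.4 kcal/mol above the first. The same path gives 5.0 kcal/mol for the reverse step. On end minus start the forecaster named 4.5 kcal/mol, which is 0.1 kcal/mol too high.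

A: What stands behind these energies?

B: The potential imitates ωB97M-V in def2-TZVPD.

A: And where does the path end?

B: The step stops short of the inverted chair, which was left out.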